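The reaction `C/[N:8]=[C:5](C(F)(F)F)/[CH:1]=[CH:4]\[O:3][Si:2](C)(C)C>>C[N:8](/[C:5](C(F)(F)F)=[CH:1]\[CH:4]=[O:3])[Si:2](C)(C)C` requires one bond to be made, N8-Si2, and one to be broken, O3-Si2. The step drawn here, read from left to right, is a 1,5-shift of a silyl group from oxygen to nitrogen. The reactant is an open chain, and both molecules are neutral isomers. Its nitrogen end is an imine: N8 carries a methyl group and is doubly bonded to C5. C5 bears a trifluoromethyl group and is singly bonded to C1. C1 is doubly bonded to C4, and each of these two carbons carries one hydrogen. C4 is singly bonded to O3, and O3 carries Si2, a silicon atom with three methyl groups, which makes this end of the chain a silyl enol ether. As drawn, C5 and O3 stand on the same side of the C1-C4 double bond, and the methyl group on N8 stands opposite C1 across the N8-C5 double bond. The three carbons C5, C1 and C4 lie between N8 and O3. Four further bonds along this chain change their order. N8-C5 drops to a single bond, and C5-C1 rises to a double bond. C1-C4 drops to a single bond, and C4-O3 rises to a double bond. The product is `C[N:8](/[C:5](=[CH:1]\[CH:4]=[O:3])C(F)(F)F)[Si:2](C)(C)C`. Its N8 now has three single bonds, to the methyl group, to Si2 and to C5. Its O3 is the oxygen of an aldehyde at C4, and as drawn N8 and C4 stand on the same side of the new C5-C1 double bond. In this class one molecule passes through the saddle point; level, geometries and harmonic frequencies: B3LYP-D3(BJ)/def2-SVP, gas phase; both barriers count from the reactant at its lowest located minimum. Zero-point energy is what a molecule's vibrations keep at absolute zero; a barrier takes in its change from starting point to saddle point. In electronic energy 9.9 kcal/mol, with zero-point energy 10.9 kcal/mol: this reaction's correction comes to +1.0 kcal/mol. Four in five of 46 counted reactions of the class show a correction from +0.3 kcal/mol to +0.9 kcal/mol, median +0.5 kcal/mol. Adding 0.5 kcal/mol to the electronic barrier of each of these reactions gave the one with zero-point energy to within 0.4 kcal/mol in at least four cases in five: the margin to keep. This reaction's own sum, 10.4 kcal/mol, misses the computed 10.9 kcal/mol by 0.5 kcal/mol: outside the margin.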